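Start with the groups on the reacting atoms in `C/[N:3]=[N+:1](\C)[N-:9]C(=O)C(F)(F)F.C[C:6]#[C:4]C(F)(F)F>>C[N:3]1[N:1](C)[N:9](C(=O)C(F)(F)F)[C:4](C(F)(F)F)=[C:6]1C`. N3 carries a methyl group and a double bond to N1. N1 carries a second methyl group and the formal positive charge, and it stands between N3 and N9. N9 carries the formal negative charge and a trifluoroacetyl group. On the alkyne, C6 bears a methyl group and C4 bears a trifluoromethyl group. N3-C6 and N9-C4 form, and they close a ring of five atoms. N3-N1 drops to a single bond, and C6-C4, a triple bond as drawn, ends as the double bond of the ring.

As drawn, from left to right, this step is a 1,3-dipolar cycloaddition of an azimine to an alkyne.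

The forecaster reasoned that the trifluoroacetyl group should blunt the nucleophilicity of N9 somewhat. It reasoned that the substituents around the reacting atoms would keep the approach from being easy. The forecaster judged that the all-nitrogen dipole should have high-lying frontier orbitals and that the alkyne should be electron-poor. One would expect a good orbital match from that pairing. For the overall change, the forecaster expected a clearly downhill reaction as the two new bonds formed. It reasoned that the weak nitrogen-nitrogen single bonds of the ring would trim that gain.

Now for the numbers a chemist would want to quote. What follows is electronic energy at ωB97M-V/def2-TZVP on geometries from B3LYP-D3(BJ)/def2-SVP in the gas phase wherever nothing else is named, with each barrier counted from the separated molecules. The calculation places the saddle point at a 13.0 kcal/mol barrier in electronic energy above the separated molecules at ωB97M-V/def2-TZVP//B3LYP-D3(BJ)/def2-SVP in the gas phase. The blind forecast of 13.0 kcal/mol for the barrier in electronic energy above the separated molecules at ωB97M-V/def2-TZVP//B3LYP-D3(BJ)/def2-SVP in the gas phase was exactly right, which counts as a hit.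

That bare figure is only the first rung. Zero-point energy is the vibrational energy that a molecule keeps even in its lowest state, and a bare electronic energy leaves it out. With that term included, the same saddle point stands at a 13.9 kcal/mol barrier in electronic energy with zero-point energy above the separated molecules at ωB97M-V/def2-TZVP//B3LYP-D3(BJ)/def2-SVP in the gas phase. The next rung is a 13.4 kcal/mol barrier in enthalpy above the separated molecules at ωB97M-V/def2-TZVP//B3LYP-D3(BJ)/def2-SVP in the gas phase. Moving on to free energy brings a 27.3 kcal/mol barrier in free energy (harmonic, 1 atm) above the separated molecules at ωB97M-V/def2-TZVP//B3LYP-D3(BJ)/def2-SVP in the gas phase. The treatment of the low modes then yields a 28.0 kcal/mol barrier in free energy (low modes after Grimme, 1 atm) above the separated molecules at ωB97M-V/def2-TZVP//B3LYP-D3(BJ)/def2-SVP in the gas phase. The standard state is the last choice on this ladder, and the harmonic treatment gives a 25.4 kcal/mol barrier in free energy (harmonic, 1 M) above the separated molecules at ωB97M-V/def2-TZVP//B3LYP-D3(BJ)/def2-SVP in the gas phase. Its partner with the treated low modes is a 26.1 kcal/mol barrier in free energy (low modes after Grimme, 1 M) above the separated molecules at ωB97M-V/def2-TZVP//B3LYP-D3(BJ)/def2-SVP in the gas phase.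

Now keep the geometries and change the method. With the saddle point and the minima on both sides kept as optimised at B3LYP-D3(BJ)/def2-SVP, the barrier in electronic energy above the separated molecules in the gas phase comes to 7.0 kcal/mol at B3LYP-D3(BJ)/def2-SVP, 13.9 kcal/mol at B3LYP-D3(BJ)/def2-TZVP, 8.7 kcal/mol at M06-2X/6-31G(d) and 13.0 kcal/mol at ωB97M-V/def2-TZVP. Two of these are worth setting directly beside the method that made the geometries. Set against B3LYP-D3(BJ)/def2-SVP, B3LYP-D3(BJ)/def2-TZVP//B3LYP-D3(BJ)/def2-SVP raises the barrier, counted from the separated molecules, by 6.9 kcal/mol, both in electronic energy in the gas phase. In the same comparison, set against B3LYP-D3(BJ)/def2-SVP, M06-2X/6-31G(d)//B3LYP-D3(BJ)/def2-SVP raises the barrier, counted from the separated molecules, by 1.6 kcal/mol, both in electronic energy in the gas phase.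

That leaves the question of where the step leads. The step delivers a reaction energy of -52.4 kcal/mol in electronic energy between the minima at the two ends of the path at ωB97M-V/def2-TZVP//B3LYP-D3(BJ)/def2-SVP in the gas phase. The geometry's own method gives a reaction energy of -51.6 kcal/mol in electronic energy between the minima at the two ends of the path at B3LYP-D3(BJ)/def2-SVP in the gas phase. The full change comes to a reaction energy of -62.0 kcal/mol in electronic energy between the separate, relaxed molecules of the two sides at ωB97M-V/def2-TZVP//B3LYP-D3(BJ)/def2-SVP in the gas phase. The blind forecast of -42.0 kcal/mol for the reaction energy in electronic energy between the separate, relaxed molecules of the two sides at ωB97M-V/def2-TZVP//B3LYP-D3(BJ)/def2-SVP in the gas phase was 20.0 kcal/mol too high.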